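`Fc1ccc([N:2]=[N+:7]=[N-:4])cc1.N#CC[CH:5]=[CH2:3]>>N#CC[C@H:5]1[N:2](c2ccc(F)cc2)[N:7]=[N:4][CH2:3]1`

`Clc1ccccc1[N:2]=[N+:7]=[N-:4].N#CC[CH:5]=[CH2:3]>>N#CC[C@@H:5]1[N:2](c2ccccc2Cl)[N:7]=[N:4][CH2:3]1`

Each of the two reactions drawn here, read from left to right, is a 1,3-dipolar cycloaddition of an azide to an alkene.

Single change between the reactants of the two drawings: the aryl group on N2 of the azide, a 4-fluorophenyl ring in the 4-fluorophenyl member and a 2-chlorophenyl ring in the 2-chlorophenyl member. Everything else is drawn the same, except for the configuration at C5 of the product, which is arbitrary, as each reaction gives both enantiomers. That ring is bonded directly to N2, and N2 is an atom that gains a bond in the reaction. The halogen stays out on the ring: in the 4-fluorophenyl member, fluorine stands on the ring carbon straight across from the one bonded to N2; in the 2-chlorophenyl member, chlorine stands on the ring carbon right next to it.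

The azide is a chain of three nitrogens, N2, N7, N4 in that order, with a formal plus on N7 and a formal minus on the terminal N4. Its partner, the same in both members, is a terminal alkene: C3 is a methylene end, and C5 carries one hydrogen and a cyanomethyl group, whose cyano part stays untouched.

Two bonds form, N2-C5 and N4-C3, and nothing is drawn as breaking outright. C5-C3 drops to a single bond, and so does N2-N7. N4-N7 is drawn double on both sides. Each product is a neutral five-membered ring of N2, N7, N4, C3 and C5, with the aryl group on N2 and the cyanomethyl group on C5.

For either member a barrier is the height above the separated molecules; both media use one set of geometries, optimised in the gas phase; two barriers that lie 1.0 kcal/mol or less apart count as too close to call; the kind of energy and the level stay the same throughout: electronic energy, at B3LYP-D3(BJ)/def2-SVP.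

The 4-fluorophenyl member comes to a barrier of 11.8 kcal/mol in the gas phase, the 2-chlorophenyl member to one of 11.2 kcal/mol, a gap of 0.6 kcal/mol: too close to call.

In a conductor-like polarizable continuum model of acetonitrile one finds a barrier of 13.0 kcal/mol for the 4-fluorophenyl member and of 11.0 kcal/mol for the 2-chlorophenyl member; the gap is 2.0 kcal/mol, and the lower barrier is the 2-chlorophenyl member's.

The change from the gas phase to the conductor-like model of acetonitrile moves the 4-fluorophenyl member's barrier by +1.2 kcal/mol and the 2-chlorophenyl member's by -0.2 kcal/mol; with its sign, as the 2-chlorophenyl member's barrier less the 4-fluorophenyl member's, the gap reads -0.6 kcal/mol and then -2.0 kcal/mol: a move of 1.4 kcal/mol.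

Across 490 counted pairs of 505 reactions in this class, 1.4 kcal/mol is the median size of a barrier's move and 0.5 kcal/mol that of a gap's; eight of ten gaps move by 1.1 kcal/mol or less; among the 278 pairs with a called gap in the gas phase the order is the same in the conductor-like model of acetonitrile for 228, the other way round for none and too close to call for 50; the count takes in this pair too.

As for a further pair of this class, the gap in the gas phase stands for the gap in the conductor-like model of acetonitrile, give or take 1.1 kcal/mol in eight cases of ten; against a gap's 0.5 kcal/mol, a barrier's own median move is 1.4 kcal/mol: twice as much or more; these numbers are on the change of medium alone, not on how true the continuum model is.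

This pair's own move of the gap, 1.4 kcal/mol, lies beyond the 1.1 kcal/mol that covers eight cases of ten; and an order that cannot be called in the gas phase is called in the conductor-like model of acetonitrile: the lower barrier is the 2-chlorophenyl member's.

How often such an estimate holds was counted on some computed cases of the class; for further cases it may hold less often.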